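`Clc1ccc([C:8]#[N+:7][S-:2])cc1.C[Se][CH:6]=[CH2:4]>>C[Se][C@H:6]1[S:2][N:7]=[C:8](c2ccc(Cl)cc2)[CH2:4]1`

`Fc1ccccc1[C:8]#[N+:7][S-:2].C[Se][CH:6]=[CH2:4]>>C[Se][C@@H:6]1[S:2][N:7]=[C:8](c2ccccc2F)[CH2:4]1`

The two reactions shown share their class: either one, taken from left to right as drawn, is a 1,3-dipolar cycloaddition of a nitrile sulfide to an alkene.

The single change: the 4-chlorophenyl member has a 4-chlorophenyl group on C8 where the 2-fluorophenyl member has a 2-fluorophenyl group. Left-hand side, for each member: two molecules. One is the nitrile sulfide, a chain of C8, N7 and S2, with a triple bond C8-N7, a positive charge on N7 and a negative charge on S2. The other is the alkene, with a double bond C4-C6, a methylselanyl group on C6 and C4 as a bare methylene end. Right-hand side, for each member: one molecule containing a five-membered ring. That ring runs S2, N7, C8, C4, C6 and back to S2. C8-C4 and S2-C6 are the two new bonds. C4-C6 drops to a single bond. C8-N7 is drawn double on the right, and the formal charges on N7 and S2 are gone. No bond between labelled atoms is lost outright. Now the changed group. On the left it is attached directly to C8, an atom whose bonds change; on the right it is attached to C8 again, now the ring carbon double-bonded to N7. The halogen stands further off, out on the benzene ring: chlorine on the carbon opposite the one attached to C8, fluorine on the carbon next to that one.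

Either member's reaction energy is a difference between the separate, relaxed molecules of the two sides: right-hand side less left-hand side; the level B3LYP-D3(BJ)/def2-SVP and the gas phase are common to the four reaction energies; two reaction energies within 1.0 kcal/mol of each other are too close to call; otherwise the more negative one is named as the lower; neither kind of energy has structures of its own: structures and harmonic frequencies are those of B3LYP-D3(BJ)/def2-SVP; each free energy is that of ideal gases at 1 atm and 298.15 K; where two molecules become one, the free motion of two is traded for vibration in one, and the entropy so lost puts the reaction energy in free energy above the electronic one.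

In electronic energy the reaction energy of the 4-chlorophenyl member is -46.6 kcal/mol and that of the 2-fluorophenyl member -45.0 kcal/mol, so that the 4-chlorophenyl member lies 1.6 kcal/mol lower.

The reaction energies in free energy are -29.4 kcal/mol (the 4-chlorophenyl member) and -28.0 kcal/mol (the 2-fluorophenyl member): a difference of 1.4 kcal/mol, and the 4-chlorophenyl member lies lower.

The difference, the 2-fluorophenyl member's reaction energy less the 4-chlorophenyl member's, is itself a reaction energy: that of a formal exchange, the 2-fluorophenyl member's reaction run forwards and the 4-chlorophenyl member's run backwards.

Between electronic energy and free energy the shifts in reaction energy are +17.2 kcal/mol for the 4-chlorophenyl member, +17.0 kcal/mol for the 2-fluorophenyl member; the difference was +1.6 kcal/mol and becomes +1.4 kcal/mol: a change of 0.2 kcal/mol.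

In this class, where 1,131 pairs of 621 reactions are counted, the median shift of a reaction energy is 17.4 kcal/mol in size, the median change of a difference 0.7 kcal/mol; eight in ten differences change by 1.4 kcal/mol or less; a lower member can be named in electronic energy in 879 pairs: in free energy the same member is lower in 802, the other in none, and the call is too close in 77; that count includes this pair.

For one more pair from the class, the difference in electronic energy is kept as the estimate in free energy, with 1.4 kcal/mol either way covering eight cases out of ten; in 802 of the 879 ranked pairs the lower member stays the same; the 0.7 kcal/mol of a difference compares with 17.4 kcal/mol for a reaction energy on its own: at least double; the accuracy of the harmonic treatment is not what these counts test.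

The rule, applied to this pair, misses by 0.2 kcal/mol, within the 1.4 kcal/mol allowed; in electronic energy as in free energy, the lower reaction energy belongs to the 4-chlorophenyl member.

How often such an estimate holds was counted on some computed cases of the class; for further cases it may hold less often.

With the geometries unchanged, a better level, ωB97M-V/def2-TZVP, gives electronic reaction energies of -53.8 kcal/mol for the 4-chlorophenyl member and -52.6 kcal/mol for the 2-fluorophenyl member.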